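The bonds I have to make stand in this step, `CC(=O)[N-:1]/[N+:7](C)=[N:3]/C(F)F.C[CH:9]=[CH2:5]>>CC(=O)[N:1]1[N:7](C)[N:3](C(F)F)[C@H:9](C)[CH2:5]1`: N3-C9 and N1-C5 form. The step drawn here, read from left to right, is a 1,3-dipolar cycloaddition of an azimine to an alkene. I take the structures one at a time. In `CC(=O)[N-:1]/[N+:7](C)=[N:3]/C(F)F` N7 sits between N1 and N3 and carries a methyl group and the formal plus charge. N1 carries the acetyl group and the formal minus charge. N3 carries the difluoromethyl group and is drawn double to N7. Now the alkene, `C[CH:9]=[CH2:5]`. C9 bears the methyl group. C5 is the methylene end. The labels pair N3 with C9 and N1 with C5. That closes the ring of `CC(=O)[N:1]1[N:7](C)[N:3](C(F)F)[C@H:9](C)[CH2:5]1`, five atoms in all: N1, N7, N3, C9 and C5. Reading both sides, N3-N7 drops to a single bond. C9-C5 drops to a single bond as well. The path I follow is the exo one, with the methyl group as the reference.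

Two conventions come next. The setting, unless another is named: electronic energy, B3LYP-D3(BJ)/def2-SVP, the gas phase, with a barrier measured from the complex of the two partners. Bond orders are Wiberg bond orders in the IAO basis. I look at C9 and C5, and at how they stand to N3 and N1. 2% into the stretch of the path in which the bonds change, the electronic energy at B3LYP-D3(BJ)/def2-SVP in the gas phase stands at 4.9 kcal/mol above the complex of the two partners; N3-C9 is 2.71 Å long (bond order 0.05), N1-C5 is 2.72 Å long (0.05).

I commit to the next question. Where does the transition state lie? 52% of the stretch of the path in which the bonds change lies before the transition state. How high is the barrier there? The calculation has a barrier that comes to 11.9 kcal/mol above the complex of the two partners, in electronic energy at B3LYP-D3(BJ)/def2-SVP in the gas phase. Beside it stands a barrier that comes to 16.6 kcal/mol above the complex of the two partners, in electronic energy at ωB97M-V/def2-TZVP//B3LYP-D3(BJ)/def2-SVP in the gas phase. How far have the forming bonds come at that point? The two forming bonds have made 36% of their change in bond order at the transition state, on average: by that measure (under 40% early, over 60% late) it is early; where it lies on the way, in per cent of the stretch, is another measure. Do N1-C5 and N3-C9 change together, or one after the other? Along the path N1-C5 and N3-C9 change together. Which of the two has come further at the transition state? N1-C5 and N3-C9 are about equally far along at the transition state. Along the path the bonds change in one stage.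

Now I read the same four atoms at the transition state. 52% into the stretch of the path in which the bonds change, the electronic energy at B3LYP-D3(BJ)/def2-SVP in the gas phase stands at 11.9 kcal/mol above the complex of the two partners; N3-C9 is 2.17 Å long (bond order 0.34), N1-C5 is 2.14 Å long (0.35). The path goes on beyond the point at 52% of that stretch: the energy there is still 46.0 kcal/mol above the minimum at the product end of the path. The step has a reaction energy of -34.1 kcal/mol between the minima at the two ends of the path, in electronic energy at B3LYP-D3(BJ)/def2-SVP in the gas phase.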